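What can be read off the drawings before any number is asked for? The amine `C#[C:5][CH2:1][NH2:3]` carries an ethynyl group on the methylene carbon C1, joined through the alkyne carbon C5, and C1 also bears the amino nitrogen N3 with its hydrogen H3. The ketone `C[C:8](=[O:4])C(C)C` has a methyl and an isopropyl group on the carbonyl carbon C8, which is doubly bonded to O4. The products are the imine `[CH2:1]=[NH:3]` and the alcohol `C#[C:5][C:8](C)([OH:4])C(C)C`. To get there, C8-C5 forms and O4-H3 forms, while C1-C5 breaks and N3-H3 breaks. C1-N3 rises to a double bond and C8-O4 drops to a single bond. The reacting atoms C8, C5, C1, N3, H3 and O4 make a ring of six atoms at the transition state.

What would one guess from this alone? The forecaster reasoned that the bond from C1 to the alkyne carbon is strong and that a linear group should bridge two carbons poorly. It thought the hydrogen on nitrogen only weakly acidic, and it thought the oxygen a poor base until C8 begins to pyramidalise. The forecaster argued that the two alkyl groups on C8 would get in the way of C5 and would make the ketone a weaker electrophile. From this a costly step was expected. On the sequence, the forecaster reasoned that C5 should start to bond to C8 so that negative charge builds on O4, and that only then could O4 pull H3 from N3. It pictured a first stage of carbon-carbon reorganisation, and it pictured a second stage in which the hydrogen completes its move. The forecaster judged that the transition state should lie midway, with heavy bonds forming and breaking at once.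

Two conventions have to be known. For the energies, the level is B3LYP-D3(BJ)/def2-SVP in the gas phase and the energies are given in electronic energy, unless something else is named; a barrier is counted from the complex of the two partners. For the bonds, by bond order is meant the Wiberg bond order in the IAO basis.

Where do the four bonds stand at the reactant end of the stretch? In the calculation, 2% into the stretch of the path in which the bonds change, the electronic energy at B3LYP-D3(BJ)/def2-SVP in the gas phase stands at 21.2 kcal/mol above the complex of the two partners; C8-C5 is 2.32 Å long (bond order 0.10), O4-H3 is 1.79 Å long (0.06), C1-C5 is 1.50 Å long (0.99), N3-H3 is 1.02 Å long (0.85).

The next thing to look at is the top of the path, and there the two carbon-carbon bonds beside the two bonds to H3. At that place, 55% into that stretch the energy stands at 52.9 kcal/mol; C8-C5 is 1.68 Å long (bond order 0.74), O4-H3 is 1.33 Å long (0.30), C1-C5 is 1.88 Å long (0.52), N3-H3 is 1.15 Å long (0.59). Is this the saddle point itself? Yes: the transition state comes at 55% of the stretch of the path in which the bonds change. The blind forecast that the transition state would be central holds: judged by how far the bond changes have come, the transition state is central.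

Which bond moves when? For the new carbon-carbon bond, C8-C5 is half changed at 38% of the stretch of the path in which the bonds change, whereas N3-H3 is half changed at 58% of that stretch. The blind forecast that C8-C5 would change before N3-H3 along the path holds: along the path C8-C5 changes before N3-H3. The breaking carbon-carbon bond and the new bond to oxygen remain to be placed: along the path C1-C5 and O4-H3 change together.

Does the path divide? On its shape, the blind forecast that the path would run in two stages does not hold: the path runs in one stage.

How high is the climb? The path's own top corresponds to a 52.9 kcal/mol barrier in electronic energy above the complex of the two partners at B3LYP-D3(BJ)/def2-SVP in the gas phase. A single-point energy on the same geometries yields a 60.7 kcal/mol barrier in electronic energy above the complex of the two partners at ωB97M-V/def2-TZVP//B3LYP-D3(BJ)/def2-SVP in the gas phase. As to the height, the blind forecast of 42.0 kcal/mol for the barrier in electronic energy above the complex of the two partners at B3LYP-D3(BJ)/def2-SVP in the gas phase was 10.9 kcal/mol too low.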